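The methyl member: `C/[N:4]=[N+:5](\C)[N-:2]C(=O)CC#N.C[C:9]#[CH:6]>>C[N:4]1[N:5](C)[N:2](C(=O)CC#N)[CH:6]=[C:9]1C`

The methylthio member: `C/[N:4]=[N+:5](\C)[N-:2]C(=O)CC#N.CS[C:9]#[CH:6]>>CS[C:9]1=[CH:6][N:2](C(=O)CC#N)[N:5](C)[N:4]1C`

As drawn, from left to right, either reaction is a 1,3-dipolar cycloaddition of an azimine to an alkyne.

Same in both members: the azimine partner. It is a chain of three nitrogens, with N4 double-bonded to N5 and N5 single-bonded to N2. N4 carries a methyl group. N5 carries a methyl group and the formal positive charge. N2 carries the formal negative charge and an acyl group: a carbonyl carbon, then a methylene, then a cyano group. Also the same: the other partner is a terminal alkyne, C9 triple-bonded to C6, with one hydrogen on C6.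

Two bonds form, N4-C9 and N2-C6, and no bond breaks as drawn. N4-N5 drops to a single bond, and C9-C6 drops to a double bond.

The one change is the group on C9. The methyl member has a methyl group there, which makes its alkyne propyne. The methylthio member has a methylthio group there, attached to C9 through sulfur. Either way, the group sits directly on a reacting atom, the carbon that takes the new bond to N4.

Each product is a neutral five-membered ring of N4, N5, N2, C6 and C9, with its one ring double bond between C6 and C9. The group on C9 stays on that carbon, and C6 keeps its hydrogen.

Two barriers that lie 1.0 kcal/mol or less apart count as too close to call; every barrier below is an electronic energy in the gas phase; for either member a barrier is the height above the separated molecules; both levels use one set of geometries, optimised at B3LYP-D3(BJ)/def2-SVP.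

For the methyl member the barrier at B3LYP/def2-SVP is 15.5 kcal/mol, for the methylthio member it is 12.2 kcal/mol; between the two lies a gap of 3.3 kcal/mol, the methylthio member being the lower.

The barriers at B3LYP-D3(BJ)/def2-SVP are 7.9 kcal/mol for the methyl member and 3.9 kcal/mol for the methylthio member; the methylthio member's is the lower by 4.0 kcal/mol.

Between B3LYP/def2-SVP and B3LYP-D3(BJ)/def2-SVP the two barriers move by -7.6 kcal/mol (the methyl member) and -8.3 kcal/mol (the methylthio member); taken as the methylthio member's barrier less the methyl member's, the gap is -3.3 kcal/mol at B3LYP/def2-SVP and -4.0 kcal/mol at B3LYP-D3(BJ)/def2-SVP, a move of 0.7 kcal/mol.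

For the 354 pairs counted in this class, which 297 reactions make up, 8.6 kcal/mol is the median size of a barrier's move and 0.4 kcal/mol that of a gap's; eight of ten gaps move by 0.8 kcal/mol or less; taken over the 214 pairs whose gap is called at B3LYP/def2-SVP: the same order at B3LYP-D3(BJ)/def2-SVP in 196, the other order in 2, too close to call in 16; this pair is among those counted.

When a further pair of the class is taken up, the gap at B3LYP/def2-SVP stands for the gap at B3LYP-D3(BJ)/def2-SVP, give or take 0.8 kcal/mol in eight cases of ten; a barrier by itself moves by 8.6 kcal/mol in the median, at least twice as far as a gap (0.4 kcal/mol); the 0.8 kcal/mol comes from the spread of the gaps' moves and says nothing of the error of either level.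

The gap of this pair moves by 0.7 kcal/mol, which lies within the 0.8 kcal/mol that covers eight cases of ten; the methylthio member has the lower barrier at B3LYP/def2-SVP and at B3LYP-D3(BJ)/def2-SVP alike: the order holds.

How often such an estimate holds was counted on some computed cases of the class; for further cases it may hold less often.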